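Before any number, what does the drawing itself show? In `N#C[C:2]1=[CH:1]CCCC1` the double bond lies in a six-membered ring of carbon atoms. C2 carries the cyano group and a ring methylene, and C1 carries one hydrogen and a ring methylene. In `C[C:5](=[O:8])[O:10][OH:7]`, C5 bears a methyl group and the doubly bonded O8, O10 links C5 to O7, and O7 bears H7.

Which bonds must change? C1-O7 and C2-O7 form, H7-O8 forms, O7-H7 breaks and O7-O10 breaks. That makes three bonds formed and two broken. C2-C1 drops to a single bond, C5-O10 rises to a double bond and C5-O8 drops to a single bond. The products are `N#C[C@:2]12CCCC[C@H:1]1[O:7]2`, with O7 bonded to both C1 and C2, and `CC(=O)O`.

What could be said from the structures alone? The forecaster expected all the bond changes to pass through one transition state, with no hidden intermediate. The forecaster reasoned that the oxygen transfer would be electrophilic on the oxygen side. It reasoned that the cyano group on C2 would draw electron density from the alkene and that the alkene would then react more slowly. The alkyl substitution on the ring should help, but the cyano group should count for more. The forecaster expected O7-O10 to be stretched at the transition state, while H7 would have only begun its shift. The forecaster reasoned that the shift of H7 would run downhill after the oxygen transfer. The forecaster judged that the transition state would be central, with the new carbon-oxygen bonds partly formed and the peroxide bond partly broken.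

Each of these claims needs a test, and each test needs a convention. Energies are given in electronic energy at B3LYP-D3(BJ)/def2-SVP in the gas phase, unless something else is named, and a barrier is counted from the complex of the two partners. The bond orders are of Wiberg's kind, in the IAO basis.

How many stages does the path have? The blind forecast that the path would run in one stage holds: the path runs in one stage.

What do the atoms look like on the way up? The place to inspect is the set of five bonds that form or break. At 27% of the stretch of the path in which the bonds change the electronic energy at B3LYP-D3(BJ)/def2-SVP in the gas phase is 21.8 kcal/mol above the complex of the two partners, with C2-O7 at 2.31 Å (bond order 0.15), C1-O7 at 2.03 Å (0.24), H7-O8 at 1.62 Å (0.15), O7-H7 at 1.01 Å (0.71), O7-O10 at 1.73 Å (0.66).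

Where along that stretch does the transition state lie? The transition state comes at 39% of the stretch of the path in which the bonds change. The blind forecast that the transition state would be central does not hold: judged by how far the bond changes have come, the transition state is early.

How high is that point? In the calculation, the climb comes out as a 23.6 kcal/mol barrier in electronic energy above the complex of the two partners at B3LYP-D3(BJ)/def2-SVP in the gas phase. Beside it the calculation also has a 33.8 kcal/mol barrier in electronic energy above the complex of the two partners at ωB97M-V/def2-TZVP//B3LYP-D3(BJ)/def2-SVP in the gas phase. The blind forecast of 21.0 kcal/mol for the barrier in electronic energy above the complex of the two partners at B3LYP-D3(BJ)/def2-SVP in the gas phase came out 2.6 kcal/mol too low.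

Now the sequence. The blind forecast that O7-O10 would change before O7-H7 along the path holds: along the path O7-O10 changes before O7-H7. A sceptic will want the positions behind that statement, bond by bond. O7-O10 reaches half of its change at 40% of the stretch of the path in which the bonds change, and O7-H7 reaches half of its change at 77% of that stretch.

What of the two new bonds to O7, which need not keep pace with each other? C1-O7 reaches half of its change at 42% of that stretch, and C2-O7 reaches half of its change at 71% of that stretch. Along the path C1-O7 changes before C2-O7.

And the hydrogen, which has two bonds of its own to settle? Along the path H7-O8 and O7-H7 change together.

That leaves the same five bonds at the product end of the path, where the test is whether they have reached the bonding drawn in the products. At 98% of the stretch of the path in which the bonds change the electronic energy at B3LYP-D3(BJ)/def2-SVP in the gas phase is 18.5 kcal/mol below the complex of the two partners, with C2-O7 at 1.76 Å (bond order 0.71), C1-O7 at 1.41 Å (0.94), H7-O8 at 1.00 Å (0.72), O7-H7 at 1.63 Å (0.14), O7-O10 at 2.31 Å (0.04).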